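What can be read off the drawings before anything is calculated? Two ketenes, `O=[C:4]=[CH:7]Cl` and `O=[C:4]=[CH:7]F`, each meet the same aldehyde, `COC([CH:6]=[O:1])OC`. The aldehyde carbon C6 bears an acetal group with two methoxy groups, and that group is common to both members. The ketene terminus C7 bears the halogen: chlorine in the chloro member, fluorine in the fluoro member. Nothing else differs. The halogen therefore sits directly on a reacting atom. C7-C6 is a new bond, and C4-O1 is a new bond as well, with C4 the neighbour of C7. C7-C4 drops to a single bond, and C6-O1 drops to a single bond. The products, `COC(OC)[C@@H]1OC(=O)[C@H]1Cl` and `COC(OC)[C@H]1OC(=O)[C@@H]1F`, are four-membered lactones.

What should a halogen on C7 do to the barrier? The forecaster reasoned that negative charge would build up on C7 on the way to the transition state. The forecaster argued that whatever stabilises that charge should lower the barrier. The forecaster thought that the compact lone pairs of fluorine would repel the charge. It reasoned that chlorine would tolerate the charge better as the larger and more polarisable atom. The forecaster expected the chloro member to have the lower barrier and guessed a size for the gap.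

Energies are given in electronic energy at ωB97M-V/def2-TZVP//B3LYP-D3(BJ)/def2-SVP in the gas phase, unless something else is named, and a barrier is counted from the separated molecules. The blind forecast that the chloro member would have the lower barrier does not hold: the barrier in electronic energy above the separated molecules at ωB97M-V/def2-TZVP//B3LYP-D3(BJ)/def2-SVP in the gas phase for the fluoro member, 12.1 kcal/mol, is lower than that for the chloro member, 14.6 kcal/mol. How wide is the gap between the two members? The barrier in electronic energy above the separated molecules at ωB97M-V/def2-TZVP//B3LYP-D3(BJ)/def2-SVP in the gas phase of the chloro member lies 2.5 kcal/mol above that of the fluoro member. The blind forecast of 2.0 kcal/mol for the gap by which the chloro member would lie below the other, both barriers taken in electronic energy above the separated molecules at ωB97M-V/def2-TZVP//B3LYP-D3(BJ)/def2-SVP in the gas phase, came out 4.5 kcal/mol too large.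

Next comes the transition state of each member, where the thing to establish is how far each bond has come. The bond orders are of Wiberg's kind, in the IAO basis, at B3LYP-D3(BJ)/def2-SVP. The halogen stands on C7. How far, then, has C7-C6 come in each member? The share of its change in bond order that C7-C6 has made at the transition state of the fluoro member, 24%, is smaller than that at the transition state of the chloro member, 30%. And the neighbouring bond, C4-O1, which closes the ring at C4? The share of its change in bond order that C4-O1 has made at the transition state of the chloro member, 33%, is smaller than that at the transition state of the fluoro member, 42%. Within the chloro member alone, how do the two bonds compare? C4-O1 and C7-C6 are about equally far along at the transition state of the chloro member.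

A single figure for how evenly the bonds change is still wanted. The synchronicity at the transition state of the fluoro member, 0.73, is smaller than that at the transition state of the chloro member, 0.95. Does the overall advance of the two bonds differ between the members? The mean share of their change in bond order that the two forming bonds have made at the transition state of the fluoro member, 33%, and that at the transition state of the chloro member, 32%, are about the same. And where on the path does the saddle point stand? The transition state is early in both members.

Where does the step end, once both bonds are made? The reaction energy in electronic energy between the separate, relaxed molecules of the two sides at ωB97M-V/def2-TZVP//B3LYP-D3(BJ)/def2-SVP in the gas phase for the chloro member, -42.6 kcal/mol, is higher than that for the fluoro member, -49.1 kcal/mol. What remains is how the barriers look at the level used for the geometries. The barrier in electronic energy above the separated molecules at B3LYP-D3(BJ)/def2-SVP in the gas phase for the chloro member, 10.0 kcal/mol, is higher than that for the fluoro member, 7.2 kcal/mol.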